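The step is drawn as `Cn1cc(OC(F)(F)F)[n:3][c:5]1[N:2]=[N+:7]=[N-:9]>>Cn1cc(OC(F)(F)F)[n:3]2[c:5]1[n:2][n:7][n:9]2`. The step drawn here, read from left to right, is an azide-tetrazole ring closure. C5 carries the azide chain through N2 and lies in a five-membered imidazole ring, between N3 and the ring nitrogen that bears the methyl group. N3, the other reacting ring atom, has C5 on one side and, on the other, the ring carbon that bears the trifluoromethoxy group, attached through its oxygen. N3 carries no substituent in the reactant. Along the azide chain the atoms run N2, N7, N9, with a formal positive charge on N7 and a formal negative charge on N9. One bond forms, N3-N9, joining the ring nitrogen to the end of the chain. C5-N2, drawn single in the azide, gains double-bond character. N7-N9 is drawn double in the azide and stands inside the new ring in the product. The product carries no formal charges as drawn, and its new five-membered ring, made up of N3, C5, N2, N7 and N9, shares N3 and C5 with the imidazole ring. One level serves throughout, B3LYP-D3(BJ)/def2-SVP, and the energies are electronic; the geometries are those optimised in the gas phase, and a solvent model enters by single-point energies on them; a barrier is counted from the reactant at its lowest located minimum. The barrier of this step is 28.9 kcal/mol in the gas phase, 28.5 kcal/mol in a conductor-like polarizable continuum model of toluene, a shift of -0.4 kcal/mol with the change of medium. Taking the 414 counted steps of the class together, a median shift of -0.6 kcal/mol is found, and a span of -0.9 kcal/mol to -0.2 kcal/mol for eight of ten; this step belongs to those counted and lies within that span. As for a further step of this class, take 0.6 kcal/mol off the value in the gas phase, and the result estimates that step's barrier in the conductor-like model of toluene, in most cases within 0.4 kcal/mol, the span's greatest distance from the median; that margin is on the change of medium alone; more than half of the median shift is margin here (0.4 kcal/mol of 0.6 kcal/mol): the direction carries to a further step, the size much less so. For the step at hand, 28.9 kcal/mol less 0.6 kcal/mol gives 28.3 kcal/mol; computed in the conductor-like model of toluene, the barrier is 28.5 kcal/mol, so that 0.2 kcal/mol lies between the two, inside the margin; with nothing taken off the gap would be 0.4 kcal/mol.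

How often such an estimate holds was counted on some computed cases of the class; for further cases it may hold less often.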